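Around the carbon-carbon double bond of the reactant in `COC/[C:6]([C:4](C(F)(F)F)=[O:3])=[C:7](\C)[O:1][C:9](C)=O>>COC/[C:6](=[C:4](\C(F)(F)F)[O:3][C:9](C)=O)[C:7](C)=[O:1]`, C6 carries a methoxymethyl group and a trifluoroacetyl group, and C7 carries a methyl group and an acetoxy group. C4 is the carbonyl carbon of the trifluoroacetyl group, O3 is its carbonyl oxygen, and a trifluoromethyl group is its remaining substituent. The acetoxy group is joined to C7 through O1, and its acyl carbon C9 bears a methyl group and an unlabelled carbonyl oxygen. As drawn, the double bond has the trifluoroacetyl group and the acetoxy group on the same side, so O1 and O3 stand at the two ends of the chain O1, C7, C6, C4, O3. The acyl carbon C9 is bonded to one end of that chain, and the other end is a free carbonyl oxygen. In the product the acetyl group sits on O3: O3-C9 forms and O1-C9 breaks, so the acetyl group passes from one oxygen to the other. The chain responds in the same step. C7-O1 rises to a double bond and C6-C7 drops to a single bond. C4-C6 rises to a double bond and O3-C4 drops to a single bond. C7 thus ends as a ketone carbon bearing its methyl group, and C4 ends as an alkene carbon bearing the trifluoromethyl group and the new acetoxy group. Reactant and product are neutral isomers, each an enol ester with a ketone on the same side of its double bond, and the two carbonyl partners have traded places. No bond outside these six atoms changes.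

Energies are electronic, at B3LYP-D3(BJ)/def2-SVP; the barrier is counted from the minimum at the reactant end of the path; each number in a solvent rests on single points at the gas-phase geometries and is set against the gas phase; 0.5 kcal/mol or less counts as about the same. The calculation finds a barrier of 11.9 kcal/mol in the gas phase for this acetyl transfer. With the conductor-like model, acetonitrile raises the barrier by 0.4 kcal/mol; toluene raises it by 0.2 kcal/mol: both count as about the same as in the gas phase. With SMD, acetonitrile leaves the barrier unchanged to the tenth of a kcal/mol; toluene lowers it by 0.2 kcal/mol: both count as about the same as in the gas phase. The conductor-like model and SMD lie within 0.5 kcal/mol of each other in the barrier, for each solvent. The charges are IAO charges. The labelled atoms are, as drawn, the two oxygens O1 and O3, the acyl carbon C9, and the chain carbons C4, C6 and C7; at them O3-C9 forms, O1-C9 breaks, C4-C6 and C7-O1 rise to double bonds, and O3-C4 and C6-C7 drop to single bonds. Signs aside, the labelled atoms bear 0.11 e more charge at the transition state than at the reactant end of the path. In every 100 steps computed alike whose labelled atoms bear over 0.10 e more charge, signs aside, at the transition state, acetonitrile in the conductor-like model lowers the barrier in 62, raises it in 17 and leaves it about the same in 21: this step belongs to the 21 with about the same barrier; in SMD acetonitrile leaves this step's barrier about the same.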